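The two partners are `NC(=O)CC[CH:1]=[O:4]` and `O[CH3:5]`, and the product is `NC(=O)CC[CH:1]([OH:4])[CH2:5]O`. In the aldehyde, C1 carries the carbonyl oxygen O4, one hydrogen and a chain of two methylene groups that ends in a primary amide. In methanol, C5 carries the hydroxyl group and three hydrogens, one of which is H5. As drawn, C1-C5 forms, O4-H5 forms and C5-H5 breaks. C1-O4 drops to a single bond. The reacting atoms C1, O4, H5 and C5 close a ring of four atoms at the transition state.

From the structures alone, a forecaster reasoned as follows. It thought that a ring this small would be an unfavourable arrangement for moving a hydrogen. The forecaster argued that the orbitals on C5, H5 and O4 could not line up well while C1 and C5 are also drawing close. The forecaster judged the methanol carbon to be unactivated, and it reasoned that the amide would sit too many saturated carbons away to change the electrophilicity of C1. The barrier was therefore expected to be very high. On the sequence, the forecaster pictured H5 being pushed out as C5 leans toward C1, so that C5-H5 would stretch before O4 could bind the hydrogen. The forecaster assumed that the carbon-carbon bond should be made in substance before the hydrogen could reach the oxygen. It concluded that the transition state would be late. The path was expected to run in two stages through one transition state, with carbon-carbon formation expected to come ahead of hydrogen transfer.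

Two conventions are needed for what comes next. For the energies, energies are given in electronic energy at B3LYP-D3(BJ)/def2-SVP in the gas phase, unless something else is named, and a barrier is counted from the complex of the two partners. For the electronic descriptors, charges are IAO charges and bond orders are Wiberg bond orders in the IAO basis.

The path can now be walked from the reactant end. The thing to look at near the start of the stretch is where C5 and H5 stand relative to the carbonyl group: at 1% of the stretch of the path in which the bonds change the electronic energy at B3LYP-D3(BJ)/def2-SVP in the gas phase is 33.9 kcal/mol above the complex of the two partners, with C1-C5 at 2.37 Å (bond order 0.04), O4-H5 at 1.91 Å (0.00), C5-H5 at 1.07 Å (0.84).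

Next comes the top of the profile, where the question is how H5 is shared between C5 and O4 and how close the two carbons have come. In the computed path, at 68% of that stretch the energy is 80.4 kcal/mol, with C1-C5 at 1.97 Å (bond order 0.45), O4-H5 at 1.35 Å (0.23), C5-H5 at 1.39 Å (0.26). Where this point lies among the bond changes is the matter of position: the blind forecast that the transition state would be late does not hold: judged by how far the bond changes have come, the transition state is central.

How are the three bond changes distributed along the path? The forecast that the path would run in two stages does not hold: the path runs in one stage. As to the sequence of the two bonds to H5, the forecast that C5-H5 would change before O4-H5 along the path has the numbers leaning in its favour: the bond orders at the transition state put C5-H5 ahead, though not by enough on every measure for a firm call.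

What remains is the height of the climb. The calculation gives an 80.4 kcal/mol barrier in electronic energy above the complex of the two partners at B3LYP-D3(BJ)/def2-SVP in the gas phase. A single-point energy on the same geometries yields a 79.7 kcal/mol barrier in electronic energy above the complex of the two partners at ωB97M-V/def2-TZVP//B3LYP-D3(BJ)/def2-SVP in the gas phase. On the barrier height, the blind forecast of 55.0 kcal/mol for the barrier in electronic energy above the complex of the two partners at B3LYP-D3(BJ)/def2-SVP in the gas phase lies 25.4 kcal/mol under the calculated value.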